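Which bonds have to be made and which have to be broken in `C=C[CH:5]=[C:1]=O.C1CO[CH:7]=[CH:8]C1>>C=C[C@@H:5]1[C:1](=O)[C@H:8]2CCCO[C@@H:7]12`, and what sits at each reacting atom? As drawn, from left to right, this step is a [2+2] cycloaddition of a ketene with an alkene to a cyclobutanone. C5-C7 is a new bond, and C1-C8 is a new bond; these two bonds form between the two molecules. C5-C1 drops to a single bond, and C8-C7 drops to a single bond. The ketene `C=C[CH:5]=[C:1]=O` is a chain of four carbons that ends in an oxygen. C1 is double-bonded to that oxygen and to C5, and it carries no hydrogen. C5 carries one hydrogen and a vinyl group. The alkene `[CH:8]1=[CH:7]OCCC1` is a six-membered ring of five carbons and one oxygen. In that ring, C7 is bonded to the oxygen and C8 to a methylene group, and each of the two carries one hydrogen. The product `C=C[C@@H:5]1[C:1](=O)[C@H:8]2CCCO[C@@H:7]12` is a cyclobutanone fused to a six-membered ring of five carbons and one oxygen. C1 is now the carbonyl carbon between C5 and C8, and C7 links C5 to the ring oxygen. C8-C7 is the edge that the two rings share. The drawing fixes a configuration at each of C5, C7 and C8. Only the level of the energy changes: the geometries are those of B3LYP-D3(BJ)/def2-SVP; by reaction energy is meant the difference between the separate, relaxed molecules of the two sides; electronic energies in the gas phase are used throughout. This step's reaction energy reads -12.4 kcal/mol at B3LYP/def2-SVP and -19.4 kcal/mol at B3LYP-D3(BJ)/def2-SVP; the shift is -7.0 kcal/mol. Among the 85 steps counted for this class, the median shift is -6.2 kcal/mol, with eight of ten between -7.5 kcal/mol and -5.0 kcal/mol; this step, one of those counted, lies inside that span. As to a further step of the class, the reaction energy at B3LYP-D3(BJ)/def2-SVP is estimated as the one at B3LYP/def2-SVP less 6.2 kcal/mol; the margin is 1.3 kcal/mol, as far as that span reaches from the median; the margin tells how well the one level can stand in for the other in this class, not how accurate either is. Worked on this step, -12.4 kcal/mol less 6.2 kcal/mol makes -18.6 kcal/mol, where B3LYP-D3(BJ)/def2-SVP gives -19.4 kcal/mol, a gap of 0.8 kcal/mol, inside the margin.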